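`CC[N+:6](=[CH2:3])[O-:4].FC(F)[C:5]#[CH:8]>>CC[N:6]1[CH2:3][CH:8]=[C:5](C(F)F)[O:4]1`

`CC[N+:6](=[CH2:3])[O-:4].Clc1ccc([C:5]#[CH:8])cc1>>CC[N:6]1[CH2:3][CH:8]=[C:5](c2ccc(Cl)cc2)[O:4]1`

The two reactions drawn here belong to one class: read from left to right, each is a 1,3-dipolar cycloaddition of a nitrone to an alkyne.

The single change between the two structures is the group on C5: the difluoromethyl member carries a difluoromethyl group there, and the 4-chlorophenyl member a benzene ring bound through one carbon, with chlorine on the ring carbon opposite that point. The other partner is the same nitrone in both reactions: C3 is a methylene carbon double-bonded to N6, N6 bears an ethyl group and a formal positive charge, and O4, bonded to N6, bears a formal negative charge. Each alkyne is terminal: C8 carries one hydrogen and is triple-bonded to C5. In both reactions two bonds form, C3-C8 and O4-C5, and no bond is drawn as breaking. C3-N6 drops to a single bond, and C8-C5 drops to a double bond. The varied group sits directly on a reacting atom, C5, which takes on the new bond to O4. Each product is a neutral five-membered ring of O4, N6, C3, C8 and C5, with the ethyl group on N6, a double bond between C8 and C5, and the varied group on C5, next to the ring oxygen.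

Gaps of 1.0 kcal/mol or less are left uncalled; one set of geometries, from B3LYP-D3(BJ)/def2-SVP, serves both kinds of energy, and the harmonic frequencies come from there too; the two barriers have the same kind of zero: the separated molecules; the numbers compared are barriers at B3LYP-D3(BJ)/def2-SVP in the gas phase; 298.15 K and 1 atm, ideal gas, are the conditions of the free energies; two freely moving molecules have become one body at the saddle point, which trades translation and rotation for vibration, and the free energy counts this trade where the electronic energy does not.

The difluoromethyl member comes to a barrier of 3.1 kcal/mol in electronic energy, the 4-chlorophenyl member to one of 6.8 kcal/mol: the difluoromethyl member has the lower barrier, by 3.7 kcal/mol.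

The barriers in free energy are 16.9 kcal/mol for the difluoromethyl member and 19.3 kcal/mol for the 4-chlorophenyl member: the difluoromethyl member has the lower barrier, by 2.4 kcal/mol.

The difluoromethyl member's barrier moves by +13.8 kcal/mol from electronic energy to free energy, the 4-chlorophenyl member's by +12.5 kcal/mol; with its sign, as the 4-chlorophenyl member's barrier less the difluoromethyl member's, the gap reads +3.7 kcal/mol and then +2.4 kcal/mol: a move of 1.3 kcal/mol.

Among 264 counted pairs that 272 reactions of the class form, the median size of a barrier's move is 13.4 kcal/mol, that of a gap's move 0.5 kcal/mol; 0.9 kcal/mol or less is the move of eight gaps in ten; among the 181 pairs with a called gap in electronic energy the order is the same in free energy for 162, the other way round for none and too close to call for 19; the count takes in this pair too.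

Should a further pair of this class come up, take the gap in electronic energy as the estimate of the gap in free energy, usually to within 0.9 kcal/mol; a barrier by itself moves by 13.4 kcal/mol in the median, at least twice as far as a gap (0.5 kcal/mol); these numbers leave aside how near the harmonic treatment comes to the truth.

With 1.3 kcal/mol, the move of this pair's gap lies beyond the allowance of 0.9 kcal/mol; the pair's order holds: the difluoromethyl member has the lower barrier in electronic energy and in free energy.

How often such an estimate holds was counted on some computed cases of the class; for further cases it may hold less often.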